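`FC(F)(F)/[CH:8]=[CH:1]/[CH:6]=[CH2:9].O=C1C=CC(=O)[CH:2]=[C:7]1F`

The one change between the two reactions is the group on C8 of the diene: a trifluoromethyl group in one member, a methyl group in the other. The trifluoromethyl member is drawn as `FC(F)(F)/[CH:8]=[CH:1]/[CH:6]=[CH2:9].O=C1C=CC(=O)[CH:2]=[C:7]1F>>O=C1C=CC(=O)[C@H:2]2[CH2:9][CH:6]=[CH:1][C@@H:8](C(F)(F)F)[C@@:7]12F`, and the diene of the methyl member is `C/[CH:8]=[CH:1]/[CH:6]=[CH2:9]`. The dienophile `O=C1C=CC(=O)[CH:2]=[C:7]1F` is the same in both and bears fluorine on C7. Two bonds form: C9-C2 joins the methylene end of the diene to the ring, and C8-C7 joins the substituted end of the diene to the carbon that bears fluorine. The varied group sits directly on C8, an atom that gains a bond, and C9 lies at the other end of the diene.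

How high is the barrier in each member? Does the change touch the bond at C8 alone, or also the bond at the other end of the diene? How evenly do the two bonds form?

The level is ωB97M-V/def2-TZVP//B3LYP-D3(BJ)/def2-SVP in the gas phase and the energies are given in electronic energy, unless something else is named; a barrier is counted from the separated molecules. In the calculation, going from the methyl member to the trifluoromethyl member raises the barrier in electronic energy above the separated molecules at ωB97M-V/def2-TZVP//B3LYP-D3(BJ)/def2-SVP in the gas phase by 4.8 kcal/mol, from 13.4 kcal/mol to 18.2 kcal/mol.

Now the transition states. In each member the reacting atoms form a ring of six atoms, and the shape is endo. By bond order is meant the Wiberg bond order in the IAO basis, at B3LYP-D3(BJ)/def2-SVP. The bond to ask about at the start is C8-C7, at the carbon that carries the varied group: the share of its change in bond order that C8-C7 has made at the transition state of the trifluoromethyl member, 28%, is larger than that at the transition state of the methyl member, 19%. Then comes C9-C2, at the other end of the diene: the share of its change in bond order that C9-C2 has made at the transition state of the trifluoromethyl member, 43%, is smaller than that at the transition state of the methyl member, 50%. Within the methyl member, at the transition state of the methyl member, C8-C7 is less advanced than C9-C2. Taking the two forming bonds as a pair, the mean share of their change in bond order that the two forming bonds have made at the transition state of the methyl member, 34%, and that at the transition state of the trifluoromethyl member, 35%, are about the same, and the transition state is early in both members. On how evenly the bonds form, the synchronicity at the transition state of the trifluoromethyl member, 0.79, is larger than that at the transition state of the methyl member, 0.55.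

The drawn products carry a new six-membered ring, in which C6-C1 rises to a double bond, while C9-C6, C1-C8 and C2-C7 each drop to a single bond. Where does the step end in energy? The reaction energy in electronic energy between the separate, relaxed molecules of the two sides at ωB97M-V/def2-TZVP//B3LYP-D3(BJ)/def2-SVP in the gas phase for the methyl member, -43.1 kcal/mol, is lower than that for the trifluoromethyl member, -42.0 kcal/mol.

For a reader who wishes to see how far the effect on the barrier hangs on the level, the barrier in electronic energy above the separated molecules at B3LYP-D3(BJ)/def2-SVP in the gas phase for the trifluoromethyl member, 10.7 kcal/mol, is higher than that for the methyl member, 5.0 kcal/mol.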